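A: Nothing is made or broken in either step, and start and end share one drawing.

B: Then take the drawings: `[cH:10]1[c:5]([c:8](cc(c1)Cl)[Cl:9])-[c:1]1[n:4]c(c(C)[n:3]1-[c:6]1[cH:7]cc(cc1)Cl)C(N(CC)CC)=O`, molecule A, and `c1[c:16]([c:17](-[n:14]2[c:11](-[c:18]3ccc(Cl)cc3)nc(C(N3CCN(c4cccc(C(F)(F)F)c4)CC3)=O)[n:12]2)[cH:15]cc1Cl)Cl`, molecule B.

A: Each shows a biaryl-type turn through the plane. In both, the axis joins a five-membered aromatic ring to a six-membered ring that carries a second chlorine opposite the axis. The root differs: in molecule A the axis leaves C1, a ring carbon, and in molecule B it leaves N14, a ring nitrogen. The five-membered ring holds two nitrogens in molecule A and three in molecule B.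

B: A neural network potential named OrbMol v2 gave both energies and geometries. What sits beside each axis?

A: Next to the axis of molecule A, N3 bears an aryl ring, N4 is bare, C8 bears a chlorine and C10 bears a hydrogen. Next to the axis of molecule B, C11 bears an aryl ring, N12 is bare, C16 bears a chlorine and C15 bears a hydrogen. The pattern reads alike in both, and only the root atom and the neighbouring ring atoms change.

B: The molecules differ in more than the groups next to the axis. Away from the axis, molecule A carries a methyl group and a diethyl amide, while molecule B carries an amide of a piperazine ring bearing a trifluoromethylphenyl group.

A: Which atoms pass which on the way through?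

B: In the flat form of molecule A C8 lines up with N4, and C10 with N3. Going through the plane brings C11 of molecule B past C15 and N12 past C16.

A: And the angles along the path? The angle between the two ring planes of molecule A is about 65° in the first minimum, 1° at the transition state and about 70° in the second minimum. The twist about N14-C17 of molecule B reads 1° in the transition structure, against about 70° in the first minimum and about 75° in the second minimum. The torsion angle C8-C5-C1-N3 of molecule A measures -179° in the transition structure.

B: What meets at the transition state? Where C8 of molecule A passes N4, Cl9···N4 closes to 2.89 Å in the transition state. Where C10 of molecule A passes N3, H10···C6 closes to 2.23 Å at the saddle. Where C11 of molecule B passes C15, the nearest approach is C18···H15 at 2.23 Å.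

A: Does anything else move? A turn about N3-C6 of molecule A comes with the motion. C11-C18 of molecule B turns as well on the way. The potential mimics ωB97M-V in def2-TZVPD.

B: Now the energies, then. The zero is the starting form, in gas-phase electronic energy. The computation yields a barrier of 7.4 kcal/mol for molecule A. Each barrier comes from one starting conformer only. The end minus the start of molecule A comes to 0.8 kcal/mol, and the two count as level.

A: The second step climbs to a saddle point 12.4 kcal/mol above the start for molecule B. The step of molecule B ends 1.1 kcal/mol above its start. Each molecule has a single located saddle point here, and others may exist.

B: Now set the steps side by side. Molecule A passes over a barrier 5.0 kcal/mol lower than that of molecule B.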